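`Brc1ccc([S@:9]([S:1][CH3:8])=[O:3])cc1>>[CH2:8]=[S:1].Brc1ccc([S:9][OH:3])cc1`

`c1ccc([S@:9]([S:1][CH3:8])=[O:3])nc1>>[CH2:8]=[S:1].c1ccc([S:9][OH:3])nc1`

As drawn, from left to right, either reaction is a syn elimination of a thiosulfinate over five centres, giving a thiocarbonyl compound and a sulfenic acid.

Both the 4-bromophenyl member and the 2-pyridyl member share one reacting core: a sulfur S9 that bears the oxygen O3, an aromatic group and a second sulfur S1; S1 in turn carries the methyl carbon C8, one of whose hydrogens is H8. The reactants are `[CH3:8][S:1][S@:9](=[O:3])c1ccc(Br)cc1` in the 4-bromophenyl member and `[CH3:8][S:1][S@:9](=[O:3])c1ccccn1` in the 2-pyridyl member. In both reactions H8-C8 breaks and H8-O3 forms. S1-S9 breaks in the same step, and C8-S1 rises to a double bond. O3 remains bonded to S9, and O3-S9 drops to a single bond. The one group that is changed is the aromatic group, which sits directly on S9, one end of the breaking S1-S9 bond. In the 4-bromophenyl member it is a benzene ring with bromine on the carbon opposite the one attached to S9; in the 2-pyridyl member it is a pyridine ring whose nitrogen stands next to the carbon attached to S9. The products are the thiocarbonyl compound `C=S`, common to both reactions, and a sulfenic acid with the aromatic group on S9: `OSc1ccc(Br)cc1` from the 4-bromophenyl member and `OSc1ccccn1` from the 2-pyridyl member.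

Two barriers that lie 1.0 kcal/mol or less apart count as too close to call; electronic energy and the level B3LYP-D3(BJ)/def2-SVP apply to every barrier here; the zero of both barriers is the reactant at its lowest located minimum; the geometries come from the gas phase for both media.

In the gas phase, the 4-bromophenyl member has a barrier of 18.3 kcal/mol and the 2-pyridyl member one of 16.6 kcal/mol; between the two lies a gap of 1.7 kcal/mol, the 2-pyridyl member being the lower.

In a conductor-like polarizable continuum model of toluene the barrier is 18.7 kcal/mol for the 4-bromophenyl member and 17.4 kcal/mol for the 2-pyridyl member, a gap of 1.3 kcal/mol with the 2-pyridyl member as the lower.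

Going from the gas phase to the conductor-like model of toluene, the barrier of the 4-bromophenyl member moves by +0.4 kcal/mol, that of the 2-pyridyl member by +0.8 kcal/mol; the 2-pyridyl member's barrier less the 4-bromophenyl member's makes a gap of -1.7 kcal/mol before the change and of -1.3 kcal/mol after, a move of 0.4 kcal/mol.

Across 79 counted pairs of 61 reactions in this class, the median size of a barrier's move is 0.5 kcal/mol, that of a gap's move 0.2 kcal/mol; 0.4 kcal/mol or less is the move of eight gaps in ten; the order that is called in the gas phase, in 40 pairs, stands in the conductor-like model of toluene in 36, is turned round in none and is too close to call in 4; this pair is among those counted.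

For a further pair of this class, the gap in the gas phase carries over to the conductor-like model of toluene as it is, within 0.4 kcal/mol in eight cases of ten; the barriers themselves move at least twice as far: 0.5 kcal/mol in the median against 0.2 kcal/mol; the 0.4 kcal/mol comes from the spread of the gaps' moves and says nothing of the error of the continuum model.

This pair's own move of the gap, 0.4 kcal/mol, lies within the 0.4 kcal/mol that covers eight cases of ten; the 2-pyridyl member has the lower barrier in the gas phase and in the conductor-like model of toluene alike: the order holds.

How often such an estimate holds was counted on some computed cases of the class; for further cases it may hold less often.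

Oxidised sulfur needs a larger basis than def2-SVP. With the geometries unchanged, a better level, ωB97M-V/def2-TZVP, gives gas-phase barriers of 29.9 kcal/mol for the 4-bromophenyl member and 28.0 kcal/mol for the 2-pyridyl member.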